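Begin with the ring of six atoms in which the bonds change, and read it from the drawn reaction: `C[B-:4](C)([CH2:7][CH:1]=[CH2:9])[N+:8](C)=[CH2:2]>>C[B:4](C)[N:8](C)[CH2:2][CH2:9][CH:1]=[CH2:7]`. The step drawn here, read from left to right, is a transfer of the allyl group from boron to the imine carbon within the adduct of an allylborane with an imine, over a ring of six, giving an aminoborane. What do you have on the left? One molecule, with a formal negative charge on B4 and a formal positive charge on N8. B4 holds the allyl group through C7, the double bond of that group lies between C1 and C9, and N8 is joined to C2 by a double bond. What do you have on the right? Again one molecule: B4 and N8 carry no formal charge, and a chain of four carbons runs from N8 through C2, C9 and C1 to C7. Which bond is new? C9-C2 forms, joining the methylene end of the allyl group to the imine carbon. Which bond is gone? C7-B4 breaks. C1-C7 rises to a double bond, while C9-C1 and N8-C2 each drop to a single bond. And what sits at the reacting atoms? You find two methyl groups on B4, one methyl group on N8, and two hydrogens each on C2 and C9. Each reaction energy is the difference between the reactant and the product, each at its lowest located minimum: what the product side has, less what the reactant side has; the geometries, the harmonic frequencies and the energies all come from one level, B3LYP-D3(BJ)/def2-SVP in the gas phase; in this class one molecule becomes another; 298.15 K, every species an ideal gas at 1 atm; the entropy term means minus the temperature times the entropy of the product side less that of the reactant side, so lost entropy shows as a plus. This step's reaction energy is -26.8 kcal/mol in electronic energy and -27.6 kcal/mol in free energy: a correction of -0.8 kcal/mol. The correction splits into +1.4 kcal/mol from zero-point energy and thermal enthalpy and -2.2 kcal/mol from the entropy term. Class aside, over 17,607 computed steps in which one molecule becomes another, none larger than 26 non-hydrogen atoms, the median of the corrections is +0.1 kcal/mol and four in five fall between -1.6 kcal/mol and +3.1 kcal/mol; for a step whose class is not counted, that gives the rule by the count of molecules: the electronic reaction energy as it stands, margin 3.0 kcal/mol. In this one class 192 steps are counted: median correction +1.5 kcal/mol, four fifths of them between +0.5 kcal/mol and +2.6 kcal/mol; the step told here stands under that range. The reaction energy in free energy of a further step of this class is estimated as its electronic reaction energy plus 1.5 kcal/mol, the margin being 1.1 kcal/mol, that range's farthest reach from its median, which covers at least four in five of the counted steps; neither margin says how accurate a reaction energy is at this level: each measures the spread of the correction; the class's margin, 1.1 kcal/mol, is more than half of its median correction's 1.5 kcal/mol: the class's rule tells the sign of the correction rather than its size. This step by the count of molecules: -26.8 kcal/mol unchanged, against -27.6 kcal/mol from the calculation, a gap of 0.8 kcal/mol, inside the count's margin of 3.0 kcal/mol. By the class's median, -26.8 kcal/mol plus 1.5 kcal/mol, the estimate for this step is -25.3 kcal/mol: a gap of 2.3 kcal/mol to the computed -27.6 kcal/mol, outside the class's margin of 1.1 kcal/mol; of the two the rule by the count of molecules lands nearer.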